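Groups on the reacting atoms, read off `C/[CH:8]=[N+:7](/C)[O-:9].N#CC[N:2]=[CH2:3]>>C[C@H:8]1[N:7](C)[O:9][N:2](CC#N)[CH2:3]1`: the nitrone carbon C8 bears a methyl group and one hydrogen, N7 bears a methyl group and O9, and the imine nitrogen N2 bears a cyanomethyl group, its methylene joined to the cyano group. C3, the imine carbon, is a methylene end with two hydrogens. As drawn, from left to right, this step is a 1,3-dipolar cycloaddition of a nitrone to an imine. This way round is one of two ways in which these two partners could add; calculation alone does not settle which way such partners take in an experiment. On the left, the nitrone has C8 double-bonded to N7, with a formal plus charge on N7 and a formal minus charge on O9; the imine has N2 double-bonded to C3. Two bonds form: C8-C3 joins the two carbons, and O9-N2 joins oxygen to nitrogen. C8-N7 drops to a single bond. C3-N2 drops to a single bond. The product `C[C@@H:8]1[CH2:3][N:2](CC#N)[O:9][N:7]1C` is a five-membered ring with no formal charges, running C8, N7, O9, N2, C3, its oxygen flanked by the two nitrogens. N7 and N2 each end with three single bonds. C8 is now a stereocentre, drawn with one configuration, and carries methyl, hydrogen, N7 and C3. A solvent model enters by single points alone, on the geometries optimised in the gas phase; the barriers told here are electronic energies, all at B3LYP-D3(BJ)/def2-SVP; as its zero a barrier has the separated molecules. In a conductor-like polarizable continuum model of acetonitrile this step's barrier is 17.2 kcal/mol; in the SMD (solvation model based on density) continuum model of acetonitrile it is 15.9 kcal/mol: a change of -1.3 kcal/mol. Taking the 65 counted steps of the class together, the barrier shifts by a median of -1.1 kcal/mol, in eight of ten steps by -1.7 kcal/mol to -0.6 kcal/mol; this step is not one of the counted; it lies within that span; most steps with a note of their own were left out of such counts, and so was this one. When a further step of the class is taken up, the barrier in the SMD model of acetonitrile is estimated as the one in the conductor-like model of acetonitrile less 1.1 kcal/mol, in most cases within 0.6 kcal/mol, the span's greatest distance from the median; the margin tells how well the one model's barrier can stand in for the other's, nothing on either model's accuracy; more than half of the median shift is margin here (0.6 kcal/mol of 1.1 kcal/mol): the direction carries to a further step, the size much less so. On the present step 17.2 kcal/mol less 1.1 kcal/mol comes out at 16.1 kcal/mol, while the SMD model of acetonitrile gives 15.9 kcal/mol, a distance of 0.2 kcal/mol, inside the margin; with nothing taken off the gap would be 1.3 kcal/mol.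

How often such an estimate holds was counted on some computed cases of the class; for further cases it may hold less often.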